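What is the barrier of this step in each of two kinds of calculation, where does it stand among steps of its class, and what do I allow for on a next step of that class?

Let us begin with what sits on the reacting atoms in the drawing: `C[B:2](C)[CH2:6][C:1](c1cc(F)cc(F)c1)=[O:9]>>C[B:2](C)[O:9][C:1](c1cc(F)cc(F)c1)=[CH2:6]`.

The step drawn here, read from left to right, is a 1,3-shift of boron from carbon to oxygen in an alpha-boryl ketone.

Take the reactant, `C[B:2](C)[CH2:6][C:1](=[O:9])c1cc(F)cc(F)c1`, one atom at a time. B2 is a boron atom with three carbon neighbours: two methyl groups and the methylene carbon C6. C6 carries two hydrogens and links B2 to the carbonyl carbon C1. C1 has a double bond to O9 and a single bond to a phenyl ring. That ring bears a fluorine atom at each of its two meta positions, and hydrogen at both ortho positions. O9 has C1 as its one neighbour, and it stands unbonded to B2, with C6 and C1 lying between them along the chain. Every atom here is drawn neutral, with no formal charge anywhere in the molecule.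

The two methyl groups on B2, the two hydrogens on C6 and the ring on C1 all stay in place through the step. The changes lie among the four atoms of the chain. B2-C6 breaks and B2-O9 forms. C6-C1 rises to a double bond, and C1-O9 drops to a single bond. The product is `[CH2:6]=[C:1]([O:9][B:2](C)C)c1cc(F)cc(F)c1`: C6 is now a methylene end on C1, and O9 bridges C1 and B2.

Geometries from B3LYP-D3(BJ)/def2-SVP; on them electronic energies in the gas phase, barriers from the reactant at its lowest located minimum.

-0.8 kcal/mol: by so much this step's barrier moves from B3LYP-D3(BJ)/def2-SVP, 10.1 kcal/mol, to ωB97M-V/def2-TZVP, 9.3 kcal/mol.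

Over 41 steps of the class, computed alike, that change has a median of -1.8 kcal/mol; its middle eight tenths run from -2.7 kcal/mol to -0.8 kcal/mol: this step lies at the upper edge of that span.

For a next step of this class computed alike: add the class's median to the barrier at B3LYP-D3(BJ)/def2-SVP and allow for 1.0 kcal/mol: in eight of ten or more of these steps the sum lay that near the barrier at ωB97M-V/def2-TZVP.

For this step the sum is 8.3 kcal/mol and the barrier at ωB97M-V/def2-TZVP 9.3 kcal/mol: 1.0 kcal/mol apart, within the allowance; taken as it is, the barrier at B3LYP-D3(BJ)/def2-SVP misses that at ωB97M-V/def2-TZVP by 0.8 kcal/mol; this step is itself among the 41 steps counted.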